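Look first at what is drawn: the diene `[CH2:8]=[CH:6]/[CH:1]=[CH:4]/Br`, the diene `[CH2:8]=[CH:6]/[CH:1]=[CH:4]/C`, and their shared partner `[CH2:5]=[CH:2]C(=O)C(F)(F)F`. What differs between the two reactions? Only the group on C4: a bromine atom in the bromo member, a methyl group in the methyl member. And where does that group sit? Directly on a reacting atom. C4 is one end of the diene, and C8, a bare methylene end, is the other. On the partner, C2 carries the trifluoromethyl ketone group and C5 is a methylene end. Two bonds form, C4-C2 and C8-C5, and C6-C1 rises to a double bond while C4-C1, C8-C6 and C2-C5 drop to single bonds, so a ring of six atoms closes. You can see the whole product in `Br/[CH:4]=[CH:1]/[CH:6]=[CH2:8].O=C(C(F)(F)F)[CH:2]=[CH2:5]>>O=C(C(F)(F)F)[C@@H:2]1[C@H:4](Br)[CH:1]=[CH:6][CH2:8][CH2:5]1`.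

What would you predict from these drawings alone? The forecaster reasoned that a methyl group on C4 would donate electrons and raise the diene's donor orbital. It thought that bromine would give electrons through its lone pairs and pull them away inductively. It judged the net effect of bromine on that orbital to be small or slightly deactivating. It reasoned that the methyl group's donation should outweigh any benefit from the polarizability of bromine. The forecaster expected the methyl member to have the lower barrier, and it guessed a figure for the gap between the two.

Now the energies: barriers are counted from the separated molecules; unless something else is named they are given in electronic energy, in the gas phase, at ωB97M-V/def2-TZVP//B3LYP-D3(BJ)/def2-SVP. The blind forecast that the methyl member would have the lower barrier holds: the barrier in electronic energy above the separated molecules at ωB97M-V/def2-TZVP//B3LYP-D3(BJ)/def2-SVP in the gas phase for the methyl member, 10.8 kcal/mol, is lower than that for the bromo member, 12.9 kcal/mol. On the size of the gap, the blind forecast of 2.0 kcal/mol for the gap by which the methyl member would lie below the other, both barriers taken in electronic energy above the separated molecules at ωB97M-V/def2-TZVP//B3LYP-D3(BJ)/def2-SVP in the gas phase, came out 0.1 kcal/mol too small, which counts as a hit. Set the two members side by side, and the barrier in electronic energy above the separated molecules at ωB97M-V/def2-TZVP//B3LYP-D3(BJ)/def2-SVP in the gas phase of the bromo member lies 2.1 kcal/mol above that of the methyl member.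

Next, open each transition state, with one note on terms: the charges are IAO charges and the bond orders are of Wiberg's kind, in the IAO basis, at B3LYP-D3(BJ)/def2-SVP. Which bonds do you ask about? Begin with the one at the atom that carries the changed group, C4-C2, and set it beside C8-C5. C4-C2 at the transition state of the methyl member, 2.83 Å, is longer than C8-C5, 2.01 Å. As for the progress of these two bonds, at the transition state of the methyl member, C4-C2 is less advanced than C8-C5. Turn to the bromo member: C8-C5 at the transition state of the bromo member, 2.00 Å, is shorter than C4-C2, 2.83 Å, and at the transition state of the bromo member, C4-C2 is less advanced than C8-C5. Across the pair, the two members are about the same in the C8-C5 distance, the C4-C2 distance, the charge on C8, the charge on C5 and the charge on C2, all at the transition state. What differs sits on the atom that carries the group: the charge on C4 at the transition state of the methyl member, -0.08 e, is more positive than that at the transition state of the bromo member, -0.19 e.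

Where on the path do these structures stand? The transition state is early in both members. And where does the step end? The reaction energy in electronic energy between the separate, relaxed molecules of the two sides at ωB97M-V/def2-TZVP//B3LYP-D3(BJ)/def2-SVP in the gas phase for the methyl member, -43.4 kcal/mol, is higher than that for the bromo member, -47.3 kcal/mol. One more pair of barriers closes the case: the barrier in electronic energy above the separated molecules at B3LYP-D3(BJ)/def2-SVP in the gas phase for the bromo member, 4.9 kcal/mol, is higher than that for the methyl member, 2.7 kcal/mol.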